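`N#C[C-:6]([N+:9](C1CC1)=[CH2:8])[C:2](C(F)F)=[O:4]`

The bonds to watch are C8-O4, C6-C2, N9-C8 and C2-O4, in this step: `N#C[C-:6]([N+:9](C1CC1)=[CH2:8])[C:2](C(F)F)=[O:4]>>N#C[C:6]1=[C:2](C(F)F)[O:4][CH2:8][N:9]1C1CC1`. C8-O4 is the new bond; it closes the ring between the methylene end on N9 and the carbonyl oxygen. N9-C8 drops to a single bond, C2-O4 drops to a single bond, and C6-C2 rises to a double bond. Nothing in the drawing breaks outright. The cyano group stays on C6, the difluoromethyl group on C2 and the cyclopropyl group on N9. As drawn, the reactant has a formal plus on N9 and a formal minus on C6, and the product has no formal charges. The product carries a five-membered ring with one nitrogen and one oxygen in it.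

The step drawn here, read from left to right, is a ring closure of an acyl azomethine ylide to a 4-oxazoline.

A chemist planning around this step wants one number for its barrier. But which one? How high is the saddle point in bare electronic energy, how far does the figure move from one kind of energy to the next, and from which point does the count start?

Here the level is ωB97M-V/def2-TZVP//B3LYP-D3(BJ)/def2-SVP in the gas phase, energies are told in electronic energy and a barrier is measured from the reactant at its lowest located minimum, save where something else is named. On that footing the calculation gives a barrier of 9.3 kcal/mol in electronic energy above the reactant at its lowest located minimum at ωB97M-V/def2-TZVP//B3LYP-D3(BJ)/def2-SVP in the gas phase.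

Zero-point energy is the vibrational energy that a molecule keeps even in its lowest state. With that term included, the step has a barrier of 9.4 kcal/mol in electronic energy with zero-point energy above the reactant at its lowest located minimum at ωB97M-V/def2-TZVP//B3LYP-D3(BJ)/def2-SVP in the gas phase. For this term alone, at B3LYP-D3(BJ)/def2-SVP in the gas phase, electronic energy with zero-point energy in place of electronic energy moves the barrier, counted from the reactant at its lowest located minimum, by 0.1 kcal/mol: the two values count as about the same. Enthalpy comes next, with a barrier of 8.9 kcal/mol in enthalpy above the reactant at its lowest located minimum at ωB97M-V/def2-TZVP//B3LYP-D3(BJ)/def2-SVP in the gas phase. Harmonic free energy brings a barrier of 9.8 kcal/mol in free energy (harmonic, 1 atm) above the reactant at its lowest located minimum at ωB97M-V/def2-TZVP//B3LYP-D3(BJ)/def2-SVP in the gas phase. The Grimme treatment of the low modes gives a barrier of 9.8 kcal/mol in free energy (low modes after Grimme, 1 atm) above the reactant at its lowest located minimum at ωB97M-V/def2-TZVP//B3LYP-D3(BJ)/def2-SVP in the gas phase. Then comes the change of standard state, where the harmonic treatment has a barrier of 9.8 kcal/mol in free energy (harmonic, 1 M) above the reactant at its lowest located minimum at ωB97M-V/def2-TZVP//B3LYP-D3(BJ)/def2-SVP in the gas phase. The Grimme treatment, on that standard state, has a barrier of 9.8 kcal/mol in free energy (low modes after Grimme, 1 M) above the reactant at its lowest located minimum at ωB97M-V/def2-TZVP//B3LYP-D3(BJ)/def2-SVP in the gas phase.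

Now the starting point of the count. The reactant end of the path is a minimum of its own. The step then shows a barrier of 3.8 kcal/mol in electronic energy above the minimum at the reactant end of the path at ωB97M-V/def2-TZVP//B3LYP-D3(BJ)/def2-SVP in the gas phase.

Where does the step lead? The step has a reaction energy that comes to -6.0 kcal/mol in electronic energy between the minima at the two ends of the path at B3LYP-D3(BJ)/def2-SVP in the gas phase. The ring closes with a reaction energy that comes to -11.8 kcal/mol in electronic energy between the minima at the two ends of the path at ωB97M-V/def2-TZVP//B3LYP-D3(BJ)/def2-SVP in the gas phase.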